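`O=c1o[cH:5][cH:9][c:6](C(F)(F)F)[cH:4]1.CO[C:3]#[CH:2]`

The bonds to be made are C4-C3 and C5-C2, in this reaction: `O=c1o[cH:5][cH:9][c:6](C(F)(F)F)[cH:4]1.CO[C:3]#[CH:2]>>CO[C:3]1=[CH:2][C@@H:5]2OC(=O)[C@H:4]1[C:6](C(F)(F)F)=[CH:9]2`. As drawn, from left to right, this step is a Diels-Alder reaction of a 2-pyrone with an alkyne. The ring bonds shift as well. C6-C9 rises to a double bond, while C4-C6 and C9-C5 each drop to a single bond, and C3-C2 goes from triple to double. The trifluoromethyl group stands on C6 and the methoxy group on C3. In the product, the ring oxygen and the carbonyl carbon form a bridge between C5 and C4.

A chemist planning this step wants one number for it, and several are on offer. How high is the saddle point that joins these two molecules? Does that figure change with the kind of energy, and with the place where the count starts?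

What follows is electronic energy at ωB97M-V/def2-TZVP on geometries from B3LYP-D3(BJ)/def2-SVP in the gas phase wherever nothing else is named, with each barrier counted from the separated molecules. On that footing, the calculation puts the saddle point at a barrier in electronic energy above the separated molecules at ωB97M-V/def2-TZVP//B3LYP-D3(BJ)/def2-SVP in the gas phase that comes to 20.8 kcal/mol.

Now for the corrections, one at a time. Zero-point energy is the vibrational energy that a molecule keeps even in its lowest vibrational state. With this term included, the figure is a barrier in electronic energy with zero-point energy above the separated molecules at ωB97M-V/def2-TZVP//B3LYP-D3(BJ)/def2-SVP in the gas phase that comes to 21.4 kcal/mol. Next comes a barrier in enthalpy above the separated molecules at ωB97M-V/def2-TZVP//B3LYP-D3(BJ)/def2-SVP in the gas phase that comes to 21.0 kcal/mol. The step then shows a barrier in free energy (harmonic, 1 atm) above the separated molecules at ωB97M-V/def2-TZVP//B3LYP-D3(BJ)/def2-SVP in the gas phase that comes to 33.6 kcal/mol. A change of standard state brings a barrier in free energy (harmonic, 1 M) above the separated molecules at ωB97M-V/def2-TZVP//B3LYP-D3(BJ)/def2-SVP in the gas phase that comes to 31.7 kcal/mol. A change in the handling of the low modes brings a barrier in free energy (low modes after Grimme, 1 atm) above the separated molecules at ωB97M-V/def2-TZVP//B3LYP-D3(BJ)/def2-SVP in the gas phase that comes to 34.5 kcal/mol. With both choices in place, the figure is a barrier in free energy (low modes after Grimme, 1 M) above the separated molecules at ωB97M-V/def2-TZVP//B3LYP-D3(BJ)/def2-SVP in the gas phase that comes to 32.6 kcal/mol.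

The starting point can move too. The two partners also form a complex, and that minimum sits at the reactant end of the path. From this start, the same saddle point stands at a barrier in electronic energy above the complex of the two partners at ωB97M-V/def2-TZVP//B3LYP-D3(BJ)/def2-SVP in the gas phase that comes to 26.9 kcal/mol. Beside it stands a barrier in free energy (harmonic, 1 atm) above the complex of the two partners at ωB97M-V/def2-TZVP//B3LYP-D3(BJ)/def2-SVP in the gas phase that comes to 29.7 kcal/mol, and the low-mode treatment brings a barrier in free energy (low modes after Grimme, 1 atm) above the complex of the two partners at ωB97M-V/def2-TZVP//B3LYP-D3(BJ)/def2-SVP in the gas phase that comes to 28.4 kcal/mol.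

How far apart do the two zeros lie? Counted from the complex of the two partners the barrier in electronic energy at B3LYP-D3(BJ)/def2-SVP in the gas phase is 7.7 kcal/mol higher than counted from the separated molecules. One caution: in a basis of this size each partner borrows the other's basis functions once the two are close, which lowers the complex and the transition state by a few kcal/mol against the separated molecules (basis-set superposition).

Where does the step lead? The step has a -46.2 kcal/mol reaction energy in electronic energy between the minima at the two ends of the path at ωB97M-V/def2-TZVP//B3LYP-D3(BJ)/def2-SVP in the gas phase. The same path shows a -42.3 kcal/mol reaction energy in electronic energy between the minima at the two ends of the path at B3LYP-D3(BJ)/def2-SVP in the gas phase.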